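The methoxymethyl member: `COC[C:1]1=[CH:2][CH2:6][S:4](=O)(=O)[CH2:5][CH:8]=[C:10]1C>>COC/[C:1]([CH:2]=[CH2:6])=[C:10](\C)[CH:8]=[CH2:5].O=[S:4]=O`

The ethoxycarbonyl member: `CCOC(=O)[C:1]1=[CH:2][CH2:6][S:4](=O)(=O)[CH2:5][CH:8]=[C:10]1C>>CCOC(=O)/[C:1]([CH:2]=[CH2:6])=[C:10](\C)[CH:8]=[CH2:5].O=[S:4]=O`

The two reactions shown share their class: either one, taken from left to right as drawn, is a cheletropic loss of sulfur dioxide from a 2,7-dihydrothiepine 1,1-dioxide to a hexa-1,3,5-triene whose middle double bond is cis along the chain.

One group is swapped between the two structures: C1 carries a methoxymethyl group in the methoxymethyl member, joined through its methylene carbon, and an ethoxycarbonyl group in the ethoxycarbonyl member, joined through its carbonyl carbon. On the left-hand side of each reaction stands one molecule, a seven-membered ring of one sulfur and six carbons. Round that ring, C1 is double-bonded to C2, C2 is bonded to C6, C6 and C5 are both bonded to S4, C5 is bonded to C8, C8 is double-bonded to C10, and C10 is bonded to C1. On the right-hand side stand two molecules: an open-chain triene and sulfur dioxide, which holds S4. The C6-S4 and C5-S4 bonds are gone, and no two atoms are newly joined. C6-C2 rises to a double bond, as do C1-C10 and C8-C5. C2-C1 drops to a single bond, and so does C10-C8. On the left-hand side the swapped group sits on C1, an end of both C2-C1 and C1-C10, so it is on an atom whose bonds change. C1 has no bond to S4: C6 is two bonds from C1 by way of C2, and C5 is three bonds from it by way of C10 and C8. On the right-hand side the group sits on C1 of the triene, a carbon of the chain's middle double bond.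

The four reaction energies are electronic energies, computed at B3LYP-D3(BJ)/def2-SVP; lower means further towards the negative; at 1.0 kcal/mol or less apart, two reaction energies are too close to call; structures are not part of the comparison: reactants and products are the gas-phase ones in both media; both reaction energies are defined alike: the difference between the separate, relaxed molecules of the two sides, with the left-hand side subtracted.

The reaction energies in the gas phase are 18.5 kcal/mol (the methoxymethyl member) and 18.5 kcal/mol (the ethoxycarbonyl member), one and the same value to the tenth: no lower member is named.

Taken in a conductor-like polarizable continuum model of acetonitrile, the reaction energy is 21.7 kcal/mol in the methoxymethyl member's case and 20.2 kcal/mol in the ethoxycarbonyl member's; the two differ by 1.5 kcal/mol, with the ethoxycarbonyl member the lower.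

The difference, the ethoxycarbonyl member's reaction energy less the methoxymethyl member's, is itself a reaction energy: that of a formal exchange, the ethoxycarbonyl member's reaction run forwards and the methoxymethyl member's run backwards.

Between the gas phase and the conductor-like model of acetonitrile the shifts in reaction energy are +3.2 kcal/mol for the methoxymethyl member, +1.7 kcal/mol for the ethoxycarbonyl member; the difference reads 0.0 kcal/mol in the gas phase and -1.5 kcal/mol in the conductor-like model of acetonitrile and so changes by 1.5 kcal/mol.

For 128 pairs from 92 reactions of the class, the median sizes are 3.0 kcal/mol for the shift of a reaction energy and 0.4 kcal/mol for the change of a difference; in eight pairs out of ten the change stays at 0.7 kcal/mol or less; ranking is possible in the gas phase for 82 pairs: in the conductor-like model of acetonitrile the ranking comes out the same in 70, opposite in none, too close to call in 12; this pair was itself counted.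

Given a further pair from this class, the difference in the conductor-like model of acetonitrile can be put equal to the one in the gas phase, a rule that is off by 0.7 kcal/mol or less eight times out of ten; the lower member stays the lower in 70 of 82 pairs that can be ranked; single reaction energies are shifted at least twice as much, 3.0 kcal/mol against 0.4 kcal/mol in the median; whether the continuum model is right in itself, these counts do not say.

The rule, applied to this pair, misses by 1.5 kcal/mol, outside the 0.7 kcal/mol allowed; the call is too close in the gas phase; in the conductor-like model of acetonitrile the lower reaction energy belongs to the ethoxycarbonyl member.

How often such an estimate holds was counted on some computed cases of the class; for further cases it may hold less often.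

For steps of this kind the more reliable ωB97M-V/def2-TZVP puts the gas-phase reaction energy about 7 kcal/mol higher than B3LYP-D3(BJ)/def2-SVP does.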